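I begin with the reaction as drawn: `[CH:5](=[O:11])c1c(-c2ccc(cc2)F)n[nH]c1.[C:4]([OH:3])(=O)[C@H]1[N:1](/[CH:9]=[CH:2]\C)CCC1>>[O-:3][C:4](=O)[C@@H]1CCC/[N+:1]1=[CH:9]\[C@@H:2]([C@H:5]([OH:11])c1c(-c2ccc(F)cc2)n[nH]c1)C`. The forecaster thought of one cyclic event: C2 would attack C5 while the carboxylic acid would deliver H3 to O11. In kind, the step is an addition of a proline enamine to an aldehyde.

Now I read the drawing myself. In the reactants, C2 and C9 share a double bond, and N1 sits on C9. The reactant with the acid group has a five-membered ring that holds one nitrogen. C4 is the acid carbon on that ring, and O3 carries H3. C5 is the formyl carbon and bears O11. Its ring is a pyrazole with a fluorophenyl group beside the formyl group. In the product, C5-C2 is a new bond and O11-H3 is a new bond, and H3-O3 is lost. C9-C2 becomes a single bond. N1-C9 rises to a double bond, and N1 carries a positive charge. O11-C5 falls to a single bond. O3 carries a negative charge. I commit to that reading and move on.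

The forecaster reasoned that separated charges would be poorly tolerated in the gas phase. It reasoned that internal electrostatics alone would hold the product together, so the step should not be strongly downhill. The transition state should then be fairly late. The forecaster expected a rather short C5-C2 there. O11 should become strongly basic as that bond develops and should pull on H3. The forecaster expected H3-O3 to be clearly stretched.

For the barrier, the forecaster reasoned that a preorganised contact between the acid and the carbonyl would lower it. The high energy of the cis-configured enamine should lower it as well. The pyrazole conjugated with the aldehyde should make a weaker electrophile. Charge separation in the gas phase should be costly. The forecaster judged the barrier from these points.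

I turn to the calculation. Geometries and energies are those of the neural network potential OrbMol v2. Counting starts at the two partners' complex, with gas-phase electronic energy.

How high is the barrier? The calculation gives a barrier of 15.3 kcal/mol. The blind guess of 14.0 kcal/mol for the barrier was 1.3 kcal/mol too low. For the whole step I note a reaction energy of 1.7 kcal/mol between the two end minima. The barrier counts from one conformer and arrangement of the partners, and a lower one may exist.

Next comes the carbon-carbon contact. The computed structure has C5-C2 of length 1.91 Å at the transition state. The guess of 2.02 Å for C5-C2 came out 0.11 Å too long. For comparison I set beside it C5-C2 at 1.57 Å at the product end of the path.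

I want the bonding as well. GFN2-xTB yielded the bond orders, of Wiberg's kind. The new bond carries a bond order of 0.48 for C5-C2 at the saddle. Around the nitrogen I read a bond order of 1.31 for C9-C2 and a bond order of 1.45 for N1-C9. The aldehyde and the acid group give a bond order of 1.34 for O11-C5 and a bond order of 1.29 for O3-C4. The proton's two bonds carry a bond order of 0.30 for O11-H3 and a bond order of 0.52 for H3-O3.

Last, I take the proton's lengths. On its two sides stand H3-O3 at 0.98 Å at the path's start and O11-H3 at 0.99 Å at the product end. H3-O3 at the transition state, 1.12 Å, is shorter than O11-H3, 1.31 Å. The blind guess of 1.20 Å for H3-O3 at the saddle turned out 0.08 Å too long. The potential approximates ωB97M-V with def2-TZVPD. One shift fitted to DFT on similar steps lowered the energy of the saddle point by three tenths of a kcal/mol. Zero-point energy is missing from the electronic energies, and a hydrogen moves in this step.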